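Start with the groups that sit at the reacting atoms, as drawn: `COC(OC)[C:2]#[N+:9][N-:8][C:1](C)=[O:7]>>COC(OC)[c:2]1[n:9][n:8][c:1](C)[o:7]1`. The step drawn here, read from left to right, is a ring closure of an N-acyl nitrile imine to a 1,3,4-oxadiazole.

On the left, C2 is the carbon of a carbon-nitrogen triple bond, and it carries a dimethoxymethyl group: one carbon bearing a hydrogen and two methoxy groups. Its partner in the triple bond, N9, has a formal plus charge and bears no group, its other neighbour being N8. N8 has a formal minus charge and holds the acetyl group. Within that acetyl group, C1 bears a methyl group and is double-bonded to O7. Reading along the molecule gives the chain C2, N9, N8, C1, O7, with C2 at one end and O7 at the other. The reactant is a single molecule, and no second reagent appears on either side of the arrow: the two ends of this chain find each other.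

Four bonds change in the same step. C2-O7 forms and closes the ring. C2-N9 drops from a triple to a double bond. N8-C1 rises to a double bond. C1-O7 drops to a single bond. No bond is drawn as breaking.

The product is a neutral five-membered ring of two carbons, two adjacent nitrogens and one oxygen, and the formal charges are gone. The ring oxygen links the two ring carbons, one of which bears the dimethoxymethyl group and the other the methyl group.

Geometries from B3LYP-D3(BJ)/def2-SVP; on them electronic energies in the gas phase, barriers from the reactant at its lowest located minimum. This step's barrier is 7.9 kcal/mol at B3LYP/def2-SVP and 7.1 kcal/mol at B3LYP-D3(BJ)/def2-SVP: it moves by -0.8 kcal/mol. The class's own record, 97 steps computed alike: a median move of -1.1 kcal/mol, eight of ten from -1.2 kcal/mol to -0.8 kcal/mol: this step lies at the upper edge of that span. Add the class's median to a barrier at B3LYP/def2-SVP: in eight of ten or more of these steps the sum lay within 0.3 kcal/mol of the barrier at B3LYP-D3(BJ)/def2-SVP; on a next step of the class allow for as much. For this step the sum is 6.8 kcal/mol and the barrier at B3LYP-D3(BJ)/def2-SVP 7.1 kcal/mol: 0.3 kcal/mol apart, within the allowance; without the median added the miss is 0.8 kcal/mol; this step is one of the 97 steps counted.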